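`CC[N+:8](=[CH2:2])[O-:1].CC[CH:3]=[C:7](C)C`

Five atoms make up the ring in which the bonds change: O1, N8, C2, C3 and C7. Three of them come from one molecule and two from the other, and the whole change is written as `CC[N+:8](=[CH2:2])[O-:1].CC[CH:3]=[C:7](C)C>>CC[N:8]1[CH2:2][C@@H:3](CC)[C:7](C)(C)[O:1]1`. As drawn, from left to right, this step is a 1,3-dipolar cycloaddition of a nitrone to an alkene.

In `CC[N+:8](=[CH2:2])[O-:1]` the atoms run in a chain, C2, N8, O1, with N8 in the middle. C2 is a methylene carbon joined to N8 by a double bond, O1 is joined to N8 by a single bond, and N8 also bears an ethyl group. N8 is drawn with a plus sign and O1 with a minus sign. In `CC[CH:3]=[C:7](C)C` the double bond lies between C3 and C7. C3 bears an ethyl group and one hydrogen, and C7 bears two methyl groups.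

Closing the ring takes two new bonds: C2-C3 forms between the methylene carbon and the alkene carbon with the ethyl group, and O1-C7 forms between the oxygen and the carbon with the two methyl groups. In the same step C2-N8 drops to a single bond and C3-C7 drops to a single bond. The drawn product `CC[N:8]1[CH2:2][C@@H:3](CC)[C:7](C)(C)[O:1]1` is a five-membered ring in which N8 is bonded to O1, to C2 and to its ethyl group. The transition state on this path is exo, with ethyl as the reference group on the alkene.

Two conventions carry through the path. What follows is electronic energy at B3LYP-D3(BJ)/def2-SVP in the gas phase, with each barrier counted from the complex of the two partners, wherever nothing else is named. Bond orders are Wiberg bond orders in the IAO basis and charges are IAO charges.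

Where on the path does the transition state lie? The transition state comes at 46% of the stretch of the path in which the bonds change. The pairs to look at there are C2 with C3 and O1 with C7. 46% into the stretch of the path in which the bonds change, the electronic energy at B3LYP-D3(BJ)/def2-SVP in the gas phase stands at 16.3 kcal/mol above the complex of the two partners; C2-C3 is 2.17 Å long (bond order 0.39), O1-C7 is 2.19 Å long (0.29).

How high is that transition state? The calculation gives a 16.3 kcal/mol barrier in electronic energy above the complex of the two partners at B3LYP-D3(BJ)/def2-SVP in the gas phase. Beside it stands a 19.9 kcal/mol barrier in electronic energy above the complex of the two partners at ωB97M-V/def2-TZVP//B3LYP-D3(BJ)/def2-SVP in the gas phase.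

How far have the two forming bonds come at the transition state? The two forming bonds have made 36% of their change in bond order at the transition state, on average: by that measure (under 40% early, over 60% late) it is early; where it lies on the way, in per cent of the stretch, is another measure. Along the path the bonds change in one stage.

What are the lengths of C2-C3 and O1-C7 on the other side of the barrier? 73% into the stretch of the path in which the bonds change, the electronic energy at B3LYP-D3(BJ)/def2-SVP in the gas phase stands at 5.2 kcal/mol above the complex of the two partners; C2-C3 is 1.81 Å long (bond order 0.79), O1-C7 is 1.94 Å long (0.59). The path goes on beyond the point at 73% of that stretch: the energy there is still 28.4 kcal/mol above the minimum at the product end of the path. The step has a reaction energy that comes to -23.2 kcal/mol in electronic energy between the minima at the two ends of the path at B3LYP-D3(BJ)/def2-SVP in the gas phase.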